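Two structures meet here, and the first thing to read is which groups sit on their reactive ends. The azide `COC(=O)[N:7]=[N+:4]=[N-:6]` has three nitrogens in a row: N7 carries the ester group, N4 stands in the middle with the formal positive charge, and N6 is the bare terminal nitrogen with the formal negative charge. The alkyne `[CH:5]#[C:8]COC(F)(F)F` has its triple bond between C5 and C8. C5 carries a hydrogen, while C8 carries a methylene group that leads through an oxygen to a trifluoromethyl group. Neither partner has two like ends, and each end of the azide can meet either alkyne carbon.

That gives a fork with two branches. Along one branch, the substituted carbon at substituted nitrogen path, `COC(=O)[N:7]=[N+:4]=[N-:6].FC(F)(F)OC[C:8]#[CH:5]>>COC(=O)[n:7]1[n:4][n:6][cH:5][c:8]1COC(F)(F)F`, N7-C8 and N6-C5 form. In the product `COC(=O)[n:7]1[n:4][n:6][cH:5][c:8]1COC(F)(F)F` the ester-bearing N7 and the chain-bearing C8 are directly bonded. Along the other branch, the substituted carbon at terminal nitrogen path, `COC(=O)[N:7]=[N+:4]=[N-:6].FC(F)(F)OC[C:8]#[CH:5]>>COC(=O)[n:7]1[n:4][n:6][c:8](COC(F)(F)F)[cH:5]1`, N7-C5 and N6-C8 form. In the product `COC(=O)[n:7]1[cH:5][c:8](COC(F)(F)F)[n:6][n:4]1` the hydrogen-bearing C5 stands on the ring between N7 and C8, and the chain on C8 has N6 as its ring neighbour.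

What should decide between the two? The forecaster reasoned that the ester group would pull electron density out of the azide. It reasoned that the azide's empty orbital would be concentrated on N6. The alkyne's filled orbital was expected to sit with greater weight on C5, and N6 would then prefer C5 on orbital grounds alone. That pairing would lead to the substituted carbon at substituted nitrogen path. On that same path the ester group and the chain would come side by side in the forming ring, and they would collide in the transition structure. The other path should leave the approach free. The forecaster judged that the orbital bias would be small enough for this collision to tip the balance. The forecaster expected that the substituted carbon at terminal nitrogen path would have the lower barrier.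

Unless something else is named, barriers are counted from the separated molecules and given in electronic energy, in the gas phase, at ωB97M-V/def2-TZVP//B3LYP-D3(BJ)/def2-SVP. The blind forecast that the substituted carbon at terminal nitrogen path would have the lower barrier does not hold: the barrier in electronic energy above the separated molecules at ωB97M-V/def2-TZVP//B3LYP-D3(BJ)/def2-SVP in the gas phase on the substituted carbon at terminal nitrogen path, 19.0 kcal/mol, and that on the substituted carbon at substituted nitrogen path, 18.6 kcal/mol, are about the same.

Set side by side, the barrier in electronic energy above the separated molecules at ωB97M-V/def2-TZVP//B3LYP-D3(BJ)/def2-SVP in the gas phase of the substituted carbon at substituted nitrogen path and that of the substituted carbon at terminal nitrogen path lie 0.4 kcal/mol apart, which counts as about the same. The substituted carbon at substituted nitrogen path and the substituted carbon at terminal nitrogen path lie too close to name a winner.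

What can then be said of the two transition states themselves? The discussion moves here from energies to bonds and charges. By bond order is meant the Wiberg bond order in the IAO basis, by charge the IAO charge, at B3LYP-D3(BJ)/def2-SVP. In these terms, the two paths are about the same in the mean share of their change in bond order that the two forming bonds have made and the charge on N7, all at the transition state. On the position along the path, the transition state is early in both paths.

The remaining questions concern what differs between the two structures. How evenly do the two new bonds of each path advance? The synchronicity at the transition state of the substituted carbon at terminal nitrogen path, 0.99, is larger than that at the transition state of the substituted carbon at substituted nitrogen path, 0.89. N7-C5 and N6-C8 are about equally far along at the transition state of the substituted carbon at terminal nitrogen path.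

The atoms that receive the new bonds come next, beginning with the terminal nitrogen of the azide. The charge on N6 at the transition state of the substituted carbon at substituted nitrogen path, -0.09 e, is more positive than that at the transition state of the substituted carbon at terminal nitrogen path, -0.12 e. The alkyne carbons carry -0.14 e on C5 at the transition state of the substituted carbon at terminal nitrogen path and -0.06 e on C8. In the other path they carry -0.20 e on C5 at the transition state of the substituted carbon at substituted nitrogen path and 0.01 e on C8.

Beyond the transition states lie the two products of the fork, each with the ester group on N7 and the chain on C8. The reaction energy in electronic energy between the separate, relaxed molecules of the two sides at ωB97M-V/def2-TZVP//B3LYP-D3(BJ)/def2-SVP in the gas phase on the substituted carbon at terminal nitrogen path, -69.1 kcal/mol, and that on the substituted carbon at substituted nitrogen path, -68.3 kcal/mol, are about the same. One further comparison of the two barriers remains: the barrier in electronic energy above the separated molecules at B3LYP-D3(BJ)/def2-SVP in the gas phase on the substituted carbon at terminal nitrogen path, 12.2 kcal/mol, and that on the substituted carbon at substituted nitrogen path, 11.7 kcal/mol, are about the same.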